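`CS(=O)(=O)[N:4]=[N+:7]=[N-:8].C=[C:1]=[CH2:9]`

Start with the ring of five reacting atoms at the saddle point: N4, N7, N8, C1 and C9. You have the step as drawn in `CS(=O)(=O)[N:4]=[N+:7]=[N-:8].C=[C:1]=[CH2:9]>>C=[C:1]1[N:8]=[N:7][N:4](S(C)(=O)=O)[CH2:9]1`. The step drawn here, read from left to right, is a 1,3-dipolar cycloaddition of an azide to an alkene.

Read the two partners with me. In `CS(=O)(=O)[N:4]=[N+:7]=[N-:8]`, N4 carries the methylsulfonyl group, N7 is the middle nitrogen of the chain and N8 is its end. In `C=[C:1]=[CH2:9]`, C1 is the central carbon and C9 is one of the two terminal carbons. What has to happen? Two bonds form, N4-C9 and N8-C1, so a five-membered ring closes in the product. N4-N7 drops to a single bond, and C9-C1 drops to a single bond. The other terminal carbon keeps its double bond to C1 and stands outside the product ring.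

Now two questions are open for you. How high is the barrier, and what is the energy of the whole step? And by how much do those numbers differ from one level to another?

The saddle point and the minima on both sides were optimised at B3LYP-D3(BJ)/def2-SVP, and every other level you meet here is a single point on those structures. Here the level is B3LYP-D3(BJ)/def2-SVP in the gas phase, energies are told in electronic energy and a barrier is measured from the separated molecules, save where something else is named. For the climb to the saddle point, the calculation gives a 16.0 kcal/mol barrier at B3LYP-D3(BJ)/def2-SVP in the gas phase, in electronic energy, above the separated molecules. The whole step comes out with a -41.1 kcal/mol reaction energy at B3LYP-D3(BJ)/def2-SVP in the gas phase, in electronic energy, between the separate, relaxed molecules of the two sides.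

Keep the structures and change the level. What does the first single point give? You get a 20.6 kcal/mol barrier at B3LYP/6-31G(d)//B3LYP-D3(BJ)/def2-SVP in the gas phase, in electronic energy, above the separated molecules, and beside it stands a -36.4 kcal/mol reaction energy at B3LYP/6-31G(d)//B3LYP-D3(BJ)/def2-SVP in the gas phase, in electronic energy, between the separate, relaxed molecules of the two sides. Going from B3LYP-D3(BJ)/def2-SVP to B3LYP/6-31G(d)//B3LYP-D3(BJ)/def2-SVP, in electronic energy in the gas phase, raises the barrier, counted from the separated molecules, by 4.6 kcal/mol.

The next level has the same basis set under another functional. What do you read there? This step now carries a 19.6 kcal/mol barrier at M06-2X/6-31G(d)//B3LYP-D3(BJ)/def2-SVP in the gas phase, in electronic energy, above the separated molecules, joined by a -46.4 kcal/mol reaction energy at M06-2X/6-31G(d)//B3LYP-D3(BJ)/def2-SVP in the gas phase, in electronic energy, between the separate, relaxed molecules of the two sides. Going from B3LYP-D3(BJ)/def2-SVP to M06-2X/6-31G(d)//B3LYP-D3(BJ)/def2-SVP, in electronic energy in the gas phase, raises the barrier, counted from the separated molecules, by 3.6 kcal/mol.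

Now keep that functional and change the basis set. You find a 21.0 kcal/mol barrier at M06-2X/6-311+G(d,p)//B3LYP-D3(BJ)/def2-SVP in the gas phase, in electronic energy, above the separated molecules, and with it a -43.0 kcal/mol reaction energy at M06-2X/6-311+G(d,p)//B3LYP-D3(BJ)/def2-SVP in the gas phase, in electronic energy, between the separate, relaxed molecules of the two sides. Going from B3LYP-D3(BJ)/def2-SVP to M06-2X/6-311+G(d,p)//B3LYP-D3(BJ)/def2-SVP, in electronic energy in the gas phase, raises the barrier, counted from the separated molecules, by 5.0 kcal/mol.

Two levels remain, and they differ from each other in functional and basis set alike. Take the one with the basis set of the optimisation. There the step has a 20.5 kcal/mol barrier at ωB97X-D/def2-SVP//B3LYP-D3(BJ)/def2-SVP in the gas phase, in electronic energy, above the separated molecules, paired with a -46.8 kcal/mol reaction energy at ωB97X-D/def2-SVP//B3LYP-D3(BJ)/def2-SVP in the gas phase, in electronic energy, between the separate, relaxed molecules of the two sides. Going from B3LYP-D3(BJ)/def2-SVP to ωB97X-D/def2-SVP//B3LYP-D3(BJ)/def2-SVP, in electronic energy in the gas phase, raises the barrier, counted from the separated molecules, by 4.5 kcal/mol.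

And the remaining level? Your two entries are a 22.3 kcal/mol barrier at ωB97M-V/def2-TZVP//B3LYP-D3(BJ)/def2-SVP in the gas phase, in electronic energy, above the separated molecules and a -41.3 kcal/mol reaction energy at ωB97M-V/def2-TZVP//B3LYP-D3(BJ)/def2-SVP in the gas phase, in electronic energy, between the separate, relaxed molecules of the two sides. Going from B3LYP-D3(BJ)/def2-SVP to ωB97M-V/def2-TZVP//B3LYP-D3(BJ)/def2-SVP, in electronic energy in the gas phase, raises the barrier, counted from the separated molecules, by 6.3 kcal/mol.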